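`COC(=O)c1ccc(-c2cc[c:9](-[c:5]3[n:4][o:8][c:3](=O)[o:1]3)s2)cc1`

On the thiophene ring, C9 carries the five-membered ring through C9-C5, and the other carbon beside the sulfur carries a phenyl ring with a methyl ester group. C5 is bonded to C9, N4 and O1. N4 is bonded to O8, O8 to C3 and C3 to O1, so the ring closes, and C3 also bears a carbonyl oxygen.

The reaction as drawn is `COC(=O)c1ccc(-c2cc[c:9](-[c:5]3[n:4][o:8][c:3](=O)[o:1]3)s2)cc1>>COC(=O)c1ccc(-c2cc[c:9]([N:4]=[C:5]=[O:1])s2)cc1.O=[C:3]=[O:8]`. The step drawn here, read from left to right, is a loss of carbon dioxide from a dioxazolone to an isocyanate (the Lossen type).

Comparing the two sides, C9-N4 forms, and C9-C5, N4-O8 and C3-O1 break. Three bonds break and one forms. C3 leaves with O8 and its carbonyl oxygen as carbon dioxide. N4, C5 and O1 remain as the isocyanate group on C9.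

From these structures the forecaster reasoned that N4-O8 would be the weakest bond of the ring, joining two electronegative atoms. It reasoned that N4-O8 would change first and that C3-O1 would let go behind it. The forecaster expected the migration of C9 from C5 to N4 to wait for an electron-deficient nitrogen. A second phase of carbon dioxide loss and migration of C9 should follow the transition state; the path should then run in two stages. The forecaster expected a central transition state, dominated by the stretch of N4-O8. The forecaster judged that the weak nitrogen-oxygen bond would ease the barrier; it reasoned that losing the stabilization of the ring and the ester-like carbonyl would add to it.

For the energies that come next, unless the sentence names something else, read every energy as electronic energy at B3LYP-D3(BJ)/def2-SVP in the gas phase and every barrier as measured from the minimum at the reactant end of the path. By bond order is meant the Wiberg bond order in the IAO basis.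

Where does the transition state lie? The transition state comes at 33% of the stretch of the path in which the bonds change. The four bonds to read there are C9-N4, C9-C5, N4-O8 and C3-O1. 33% of the way along the stretch of the path in which the bonds change, the electronic energy at B3LYP-D3(BJ)/def2-SVP in the gas phase lies 39.9 kcal/mol above the minimum at the reactant end of the path; C9-N4 measures 2.11 Å (bond order 0.20), C9-C5 measures 1.50 Å (0.90), N4-O8 measures 1.95 Å (0.34), C3-O1 measures 2.04 Å (0.24). The guess that the stretch of N4-O8 would dominate the transition state does not hold: C3-O1 is longer there and has the lower bond order. The blind forecast that the transition state would be central holds: at the transition state the four forming and breaking bonds stand, on average, at 44% of their change in bond order; under 40% counts as early and over 60% as late, so it is central; the per cent of the stretch measures something else, the place on the way.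

How high is this saddle point? Recomputing on the same geometry gives a 43.6 kcal/mol barrier above the minimum at the reactant end of the path, in electronic energy at ωB97M-V/def2-TZVP//B3LYP-D3(BJ)/def2-SVP in the gas phase. The optimised path itself has a 39.9 kcal/mol barrier above the minimum at the reactant end of the path, in electronic energy at B3LYP-D3(BJ)/def2-SVP in the gas phase. The blind forecast of 29.0 kcal/mol for the barrier in electronic energy above the minimum at the reactant end of the path at B3LYP-D3(BJ)/def2-SVP in the gas phase proved 10.9 kcal/mol too low.

Do the bonds change together or one after the other? Along the path C9-N4 lags behind N4-O8, and along the path C3-O1 changes before C9-C5. The blind forecast that N4-O8 would change before C3-O1 along the path has the numbers leaning against it: at the transition state they put C3-O1 ahead, though not by enough on every measure for a firm call. As for the shape of the path, the forecast that the path would run in two stages does not hold: the path runs in one stage.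

The next point to look at concerns C9-N4 and C9-C5. 100% of the way along the stretch of the path in which the bonds change, the electronic energy at B3LYP-D3(BJ)/def2-SVP in the gas phase lies 14.7 kcal/mol below the minimum at the reactant end of the path; C9-N4 measures 1.42 Å (bond order 0.97), C9-C5 measures 2.05 Å (0.08), N4-O8 measures 2.74 Å (0.00), C3-O1 measures 2.58 Å (0.01). The path goes on beyond the point at 100% of that stretch: the energy there is still 29.5 kcal/mol above the minimum at the product end of the path. The calculation closes on a reaction energy that comes to -44.2 kcal/mol between the minima at the two ends of the path, in electronic energy at B3LYP-D3(BJ)/def2-SVP in the gas phase.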